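The two reactants are `C[C:8](O)=[O:1]` and `C[CH:4]([NH2:9])[CH2:7]N`. In the acid, C8 bears a methyl group, a hydroxyl group and the doubly bonded oxygen O1. In the diamine, C4 bears a methyl group, the amino nitrogen N9 with its hydrogen H9, and the methylene carbon C7, which itself bears a second amino group. The products are `[H]/[N:9]=[CH:4]\C` and `C[C:8](O)([OH:1])[CH2:7]N`. Setting the two sides next to each other gives the list of changes. C7-C8 forms. H9-O1 forms. C4-C7 breaks. N9-H9 breaks. As drawn, C4-N9 rises to a double bond and C8-O1 drops to a single bond. The reacting atoms O1, H9, N9, C4, C7 and C8 make up a ring of six atoms at the transition state.

From the structures one would expect a difficult step. The forecaster reasoned that C7 is saturated and must exchange one sigma bond for another with no pi system to help. It reasoned that the amino group on C7 would do little for negative charge developing there. The forecaster judged C8 to be a poor electrophile, because the hydroxyl oxygen was thought to donate into the carbonyl group. The forecaster assumed that cyclic transfers of a saturated carbon between two carbons are costly as a class, and it expected attraction between acid and diamine to take something off. For the geometry, the forecaster pictured C7 between C4 and C8 with both partial bonds stretched. It expected the imine to be largely made and the cleavage of C4-C7 to be the further advanced change. The forecaster thought that C8 would have to rehybridise before accepting C7, so that the new bond should be the less developed one.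

The saddle point and the energies are the RGD1 data set's: electronic energies at B3LYP-D3/TZVP in the gas phase, each side as the set optimised it, each molecule on its own. The set assigned the saddle point to this reaction with a trained classifier and reports no path followed from it at a DFT level. Bond orders (Wiberg, IAO basis) and IAO charges are ours, at B3LYP-D3(BJ)/def2-SVP on the set's geometries.

The optimised saddle point has C7-C8 at 2.25 Å and H9-O1 at 1.48 Å and C4-C7 at 2.58 Å and N9-H9 at 1.08 Å at the transition state. For the new carbon-carbon contact, the forecast of 2.15 Å for C7-C8 is 0.10 Å shorter than the calculated value and counts as a hit. The forecast of 2.25 Å for C4-C7 is 0.33 Å shorter than the calculated value. In terms of bond order, the carbon skeleton shows a C4-C7 bond order of 0.25 and a C7-C8 bond order of 0.40. On how these two compare: the forecast that C4-C7 would be further along than C7-C8 at the transition state holds: C4-C7 is further along than C7-C8 at the transition state; by the shares of their change, 74% for C4-C7 and 43% for C7-C8. The hydrogen transfer is described by two shares: N9-H9 has made 27% of its change in bond order, and H9-O1 has made 24% of its change in bond order. Over the whole ring, the four forming and breaking bonds have made 42% of their change in bond order on average, and the saddle point is central.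

How high does this geometry lie? The calculation finds a 68.5 kcal/mol barrier above the separate reactants. Regarding that height, the blind forecast of 78.0 kcal/mol for the barrier lies 9.5 kcal/mol over the calculated value. The two sides differ by a 15.1 kcal/mol reaction energy. The way back has a reverse barrier of 53.3 kcal/mol above the separate products.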